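Here is the step I am reading: `c1(n(c(C)nc1C#Cc1ccn[c:6]([Cl:5])c1)-c1ccc(OC(F)(F)F)cc1)C.[n-:4]1nccc1>>C(#Cc1c[c:6](ncc1)-[n:4]1cccn1)c1c(n(-c2ccc(cc2)OC(F)(F)F)c(n1)C)C.[Cl-:5]`. The carbon that matters is C6, a member of the pyridine ring, and it carries Cl5. One neighbour of C6 in that ring is the ring nitrogen; the other is a ring carbon bearing a hydrogen. The alkyne stands on the next ring carbon along and links the pyridine to an imidazole ring with two methyl groups. On a nitrogen of that imidazole sits a phenyl ring with a trifluoromethoxy group. The other partner, the pyrazolide, is a five-membered ring with two adjacent nitrogens, and the negative charge is drawn on N4.

As drawn, the step is an attack of an anionic nucleophile on a halogen-bearing aromatic carbon.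

Two bonds change: C6-N4 forms and C6-Cl5 breaks. In the product, the pyrazole ring hangs on C6 through N4, and Cl5 stands alone as chloride.

So what do I want to know? How close does N4 come to C6 in the transition structure, and how much has C6-Cl5 stretched there? The optimised structure has lengths of 1.98 Å for C6-N4 and 1.79 Å for C6-Cl5 in the transition structure. For comparison, the substrate has C6-Cl5 measuring 1.75 Å at the start of the path, and the product has a C6-N4 separation of 1.41 Å at the path's end.

Lengths alone give me only part of the picture, and I also want a measure of how much bond is present. A note on the terms: GFN2-xTB yielded the Wiberg bond orders and the charges. The forming bond comes out with a bond order of 0.37 for C6-N4 in the transition structure, and the breaking bond with a bond order of 0.89 for C6-Cl5.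

Which partner is handing over electrons in that structure? The pyrazolide has given up charge at the saddle point, and the substrate has taken up charge at the saddle point.

Now for what any chemist planning this step asks next: what is the barrier, and where does the step finish? For the energies, values are gas-phase free energy (Grimme's treatment of low modes, 1 atm and 298 K), measured from the two partners' complex, where nothing else is named. The geometries and energies were produced by OrbMol v2 (a neural network potential). For this step, the computation finds a 23.2 kcal/mol barrier. The step finishes with a -19.7 kcal/mol reaction energy from the first minimum to the last, the products lying together as one complex. The barrier is that of one starting conformer. The potential imitates ωB97M-V in def2-TZVPD. One shift fitted to DFT on similar steps lowered the energy of the saddle point by three tenths of a kcal/mol.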